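`O=C1CC[N+:9](=[CH2:6])[N-:2]1.C=CC[CH:8]=[CH2:5]`

Which bonds have to be made and broken between C6, C8, N2 and C5 in `O=C1CC[N+:9](=[CH2:6])[N-:2]1.C=CC[CH:8]=[CH2:5]>>C=CC[C@H:8]1[CH2:6][N:9]2CCC(=O)[N:2]2[CH2:5]1`?

As drawn, from left to right, this step is a 1,3-dipolar cycloaddition of an azomethine imine to an alkene.

Two bonds form: C6-C8 and N2-C5. C6-N9 drops to a single bond, and C8-C5 drops to a single bond. Now take the molecules one at a time. The left-hand molecule is a five-membered ring made of N2, N9, two methylene carbons and a carbonyl carbon. N9 carries the positive formal charge and is doubly bonded to C6, a methylene carbon outside the ring. N2 carries the negative formal charge and is bonded to N9 and to the carbonyl carbon. The other molecule is an open chain of five carbons with a double bond at each end. C8 and C5 are the atoms of the double bond that reacts: C5 is a terminal methylene carbon, and C8 bears one hydrogen and the allyl group. In the product, neither nitrogen carries a formal charge. N2, N9, C6, C8 and C5 make up a new five-membered ring, which shares the N2-N9 bond with the ring already present. C8 is a stereocentre, drawn with one configuration.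

Every structure stays as optimised in the gas phase; a solvent model changes the energy alone; the zero of every barrier is the separated molecules; one level serves throughout, B3LYP-D3(BJ)/def2-SVP, and the energies are electronic. This step's barrier is 6.2 kcal/mol in the gas phase and 10.9 kcal/mol in a conductor-like polarizable continuum model of acetonitrile; that makes a shift of +4.7 kcal/mol. With 221 steps of this class counted, this change of medium moves the barrier by +3.0 kcal/mol in the median; +1.4 kcal/mol to +5.1 kcal/mol covers eight of ten steps; this step is one of the counted; it lies within that span. For a further step that belongs to this class, its barrier in the gas phase plus 3.0 kcal/mol stands for the one in the conductor-like model of acetonitrile, the margin being 2.1 kcal/mol, the farthest that the span runs from its median; the margin takes up the spread of the shift: how near a continuum model comes to a real solvent is another matter; more than half of the median shift is margin here (2.1 kcal/mol of 3.0 kcal/mol): the direction carries to a further step, the size much less so. Taking this step as the case, 6.2 kcal/mol plus 3.0 kcal/mol is 9.2 kcal/mol; the barrier computed in the conductor-like model of acetonitrile is 10.9 kcal/mol, a distance of 1.7 kcal/mol, inside the margin; had nothing been added, 4.7 kcal/mol would lie between the two.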